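Start with what the drawing shows: `c1cc(ccc1Cl)-n1[c:3](nc(c1-c1c(cccc1F)F)C)[Cl:1].C[S-:2]>>c1cc(ccc1Cl)-n1c(-c2c(F)cccc2F)c(C)n[c:3]1[S:2]C.[Cl-:1]`. C3 sits in a five-membered ring between two nitrogens and carries Cl1. One of those nitrogens bears a chlorophenyl group, and the other bears no substituent. The two remaining ring carbons carry a methyl group and a difluorophenyl group, and the difluorophenyl carbon stands next to the substituted nitrogen. The methanethiolate is an anion with its formal negative charge on S2. Two bonds change: C3-S2 forms and C3-Cl1 breaks. The change drawn is an attack of an anion on a halogen-bearing aromatic carbon.

What should that do to the barrier? The forecaster reasoned that a poorly activated ring would push the barrier up. The forecaster thought that the two flanking nitrogens and the easy departure of chloride would pull it down. The forecaster expected C3-Cl1 to be clearly stretched at the saddle point. It also expected C3-S2 to stay longer there than in the product, because sulfur would bond at long range and the thiolate would need ring distortion.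

Two lengths give the scale for the bonds in question: C3-Cl1 measuring 1.70 Å at the path's start and C3-S2 measuring 1.76 Å at the path's end. The calculation then gives C3-S2 measuring 2.40 Å and C3-Cl1 at 1.77 Å at the saddle. On the forming bond: the forecast of 2.20 Å for C3-S2 proved 0.20 Å too short. The forecast of 2.10 Å for C3-Cl1 came out 0.33 Å too long.

Bond orders (Wiberg) and charges stem from GFN2-xTB. How far has each bond changed? The computed structure pairs C3-S2 with a bond order of 0.38 at the transition state with C3-Cl1 with a bond order of 0.91.

How high is the climb? For that question, the measure is gas-phase electronic energy, from the complex of the two partners, save where noted. OrbMol v2 (a neural network potential) provided structures and energies. The step needs a 7.8 kcal/mol barrier. The blind guess of 19.0 kcal/mol for the barrier ended up 11.2 kcal/mol too high. Where does the step finish? The calculation closes it with a reaction energy that comes to -39.9 kcal/mol from one end of the path to the other, where the products stay together as one complex. The barrier belongs to a single starting conformer. The potential approximates ωB97M-V with def2-TZVPD. A correction fitted to DFT on steps of this kind lowered the energy of the saddle point by three tenths of a kcal/mol.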